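`C[N-:8][N+:5]#[C:3]C(F)(F)F.CC[C:4]#[C:9]C`

Two bonds have to be made: C3-C4 forms and N8-C9 forms. Nothing has to be cut outright. I start from `C[N-:8][N+:5]#[C:3]C(F)(F)F` and `CC[C:4]#[C:9]C`. In the nitrogen partner, C3 carries the trifluoromethyl group and is drawn with a triple bond to N5. N5 bears the formal positive charge. N8 bears the formal negative charge and a methyl group. In the alkyne, C4 carries the ethyl group and C9 the methyl group.

I join the ends. C3 goes to C4, N8 goes to C9. That gives `CC[c:4]1[c:3](C(F)(F)F)[n:5][n:8](C)[c:9]1C`, a ring with two adjacent nitrogens as drawn. At the saddle point the reacting atoms C3, C4, C9, N8 and N5 form a ring of five atoms.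

Now I need energies, and a convention for them: energies are given in electronic energy at B3LYP-D3(BJ)/def2-SVP in the gas phase, unless something else is named, and a barrier is counted from the separated molecules. The saddle point and the minima on both sides were optimised there; every other level is a single point on those structures. How high is the climb at the geometry's own level? The calculation finds a barrier of 5.0 kcal/mol in electronic energy above the separated molecules at B3LYP-D3(BJ)/def2-SVP in the gas phase. And what lies on the far side? The ring closure comes with a -115.1 kcal/mol reaction energy in electronic energy between the separate, relaxed molecules of the two sides at B3LYP-D3(BJ)/def2-SVP in the gas phase.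

How much does the number depend on the level named beside it? I go through them one by one. I begin with the same name minus its correction term, which yields a barrier of 12.3 kcal/mol in electronic energy above the separated molecules at B3LYP/def2-SVP//B3LYP-D3(BJ)/def2-SVP in the gas phase. Against the starting value, in electronic energy in the gas phase, the change from B3LYP-D3(BJ)/def2-SVP to B3LYP/def2-SVP//B3LYP-D3(BJ)/def2-SVP raises the barrier, counted from the separated molecules, by 7.3 kcal/mol.

Next I keep the basis set and change the functional. With the next name, in electronic energy in the gas phase, the change from B3LYP-D3(BJ)/def2-SVP to PBE0-D3(BJ)/def2-SVP//B3LYP-D3(BJ)/def2-SVP moves the barrier, counted from the separated molecules, by 0.3 kcal/mol, which counts as about the same. With the one after it, in electronic energy in the gas phase, the change from B3LYP-D3(BJ)/def2-SVP to ωB97X-D/def2-SVP//B3LYP-D3(BJ)/def2-SVP raises the barrier, counted from the separated molecules, by 3.2 kcal/mol.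

Then the other basis set. Here I get a barrier of 8.8 kcal/mol in electronic energy above the separated molecules at B3LYP-D3(BJ)/def2-TZVP//B3LYP-D3(BJ)/def2-SVP in the gas phase. As a difference, in electronic energy in the gas phase, the change from B3LYP-D3(BJ)/def2-SVP to B3LYP-D3(BJ)/def2-TZVP//B3LYP-D3(BJ)/def2-SVP raises the barrier, counted from the separated molecules, by 3.8 kcal/mol. The reaction energy there is a -105.1 kcal/mol reaction energy in electronic energy between the separate, relaxed molecules of the two sides at B3LYP-D3(BJ)/def2-TZVP//B3LYP-D3(BJ)/def2-SVP in the gas phase.

One level remains. It returns a barrier of 12.0 kcal/mol in electronic energy above the separated molecules at M06-2X/def2-TZVP//B3LYP-D3(BJ)/def2-SVP in the gas phase. Its product side comes out as a -112.2 kcal/mol reaction energy in electronic energy between the separate, relaxed molecules of the two sides at M06-2X/def2-TZVP//B3LYP-D3(BJ)/def2-SVP in the gas phase. Set beside my starting point, in electronic energy in the gas phase, the change from B3LYP-D3(BJ)/def2-SVP to M06-2X/def2-TZVP//B3LYP-D3(BJ)/def2-SVP raises the barrier, counted from the separated molecules, by 6.9 kcal/mol.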